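`COC(=O)O[C:5](=[CH2:3])[CH2:9][O:7][C:4]#[N:2]>>COC(=O)O[C:5]([CH2:3][N:2]=[C:4]=[O:7])=[CH2:9]`

`COC(=O)[C:5](=[CH2:3])[CH2:9][O:7][C:4]#[N:2]>>COC(=O)[C:5]([CH2:3][N:2]=[C:4]=[O:7])=[CH2:9]`

Each of the two reactions drawn here, read from left to right, is a [3,3]-sigmatropic rearrangement of an allylic cyanate or thiocyanate to an isocyanate or isothiocyanate.

What stays the same in the methoxycarbonyloxy member and the methoxycarbonyl member is the working end of the molecule. Each starts as an allylic cyanate: the terminal methylene carbon C3 is double-bonded to C5, C5 is joined to the methylene carbon C9, C9 carries O7, and O7 carries the cyano group, C4 triple-bonded to N2. In both reactions the new bond N2-C3 forms and O7-C9 breaks. C5-C3 drops to a single bond, C9-C5 rises to a double bond, N2-C4 drops to a double bond, and C4-O7 rises to a double bond. At the transition state the reacting atoms form a ring of six atoms: N2, C3, C5, C9, O7 and C4. The one thing changed is the group on C5. In the methoxycarbonyloxy member it is joined to C5 through an oxygen atom; in the methoxycarbonyl member it is joined through its carbonyl carbon. C5 belongs to the ring, keeps its three neighbours, and stands next to both C3, where a bond forms, and C9, where a bond breaks. Each product is an isocyanate, with N2 on C3, a terminal methylene at C9, and the group still on C5.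

One set of geometries, from B3LYP-D3(BJ)/def2-SVP, serves both levels; the two barriers have one kind of zero: the reactant at its lowest located minimum; every barrier below is an electronic energy in the gas phase; a gap is called only where it is larger than 1.0 kcal/mol.

The barriers at B3LYP-D3(BJ)/def2-SVP are 18.9 kcal/mol for the methoxycarbonyloxy member and 15.3 kcal/mol for the methoxycarbonyl member; the methoxycarbonyl member's is the lower by 3.6 kcal/mol.

At ωB97M-V/def2-TZVP the calculation gives 22.0 kcal/mol for the methoxycarbonyloxy member and 18.7 kcal/mol for the methoxycarbonyl member; between the two lies a gap of 3.3 kcal/mol, the methoxycarbonyl member being the lower.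

With the change of level the methoxycarbonyloxy member's barrier moves by +3.1 kcal/mol and the methoxycarbonyl member's by +3.4 kcal/mol; the methoxycarbonyl member's barrier less the methoxycarbonyloxy member's makes a gap of -3.6 kcal/mol before the change and of -3.3 kcal/mol after, a move of 0.3 kcal/mol.

Over 206 counted pairs, made of 148 reactions of this class, barriers move by 5.0 kcal/mol in the median, gaps by 0.7 kcal/mol, each taken without its sign; in eight of ten pairs the gap moves by 1.5 kcal/mol at most; of the 141 pairs whose gap is called at B3LYP-D3(BJ)/def2-SVP, the order is kept at ωB97M-V/def2-TZVP by 126, turned round by none and too close to call for 15; this pair is one of those counted.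

When a further pair of the class is taken up, the estimate of the gap at ωB97M-V/def2-TZVP is the gap at B3LYP-D3(BJ)/def2-SVP, to within 1.5 kcal/mol in eight cases of ten; a single barrier is another matter: its median move, 5.0 kcal/mol, is at least twice the gap's, 0.7 kcal/mol; these numbers leave aside how near either level comes to the truth.

The gap of this pair moves by 0.3 kcal/mol, which lies within the 1.5 kcal/mol of eight in ten; the order of the two holds, with the methoxycarbonyl member the lower at B3LYP-D3(BJ)/def2-SVP as at ωB97M-V/def2-TZVP.

How often such an estimate holds was counted on some computed cases of the class; for further cases it may hold less often.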